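Reading the labels in `C1CO[B:6]([CH2:2][CH:8]=[CH2:5])O1.FC(F)(F)[CH:3]=[O:7]>>FC(F)(F)[C@@H:3]([CH2:5][CH:8]=[CH2:2])[O:7][B:6]1OCCO1`, two bonds have to be made, C5-C3 and B6-O7, and one has to be broken, C2-B6. As drawn, from left to right, this step is an allylboration of an aldehyde.

The left side holds two molecules. `[CH2:5]=[CH:8][CH2:2][B:6]1OCCO1` is the ethylene glycol ester of allylboronic acid: B6 sits in a five-membered ring with two oxygens and two carbons, and its third bond goes to C2, the methylene end of the three-carbon chain C2, C8, C5, with the double bond drawn between C8 and C5. `[O:7]=[CH:3]C(F)(F)F` is trifluoroacetaldehyde: C3 carries one hydrogen and the trifluoromethyl group, and it is double-bonded to O7.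

The right side holds one molecule, `[CH2:2]=[CH:8][CH2:5][C@@H:3]([O:7][B:6]1OCCO1)C(F)(F)F`. C3 bears four different groups, namely hydrogen, trifluoromethyl, O7 and C5, and the drawing gives this stereocentre one configuration. O7-C3 drops to a single bond, and O7 links C3 to B6, which now carries three oxygens and no carbon. C5 is a methylene bound to C3. C5-C8 drops to a single bond, C8-C2 rises to a double bond, and C2 is the terminal methylene of the new alkene.

The two levels differ in how the energy is computed, not in the structures: the geometries are those of B3LYP-D3(BJ)/def2-SVP; each reaction energy is taken between the separate, relaxed molecules of the two sides; electronic energies in the gas phase are used throughout. This step's reaction energy is -53.6 kcal/mol at B3LYP-D3(BJ)/def2-SVP and -47.1 kcal/mol at B3LYP-D3(BJ)/def2-TZVP, a shift of +6.5 kcal/mol. Within the class, over 98 counted steps, the median shift is +6.1 kcal/mol and eight of ten fall between +5.1 kcal/mol and +6.9 kcal/mol; among those counted, this step lies inside that span. For a further step in this class, the class's rule gives that step's reaction energy at B3LYP-D3(BJ)/def2-TZVP as the one at B3LYP-D3(BJ)/def2-SVP plus 6.1 kcal/mol; 1.0 kcal/mol is the margin (how far that span reaches from its median); the margin tells how well the one level can stand in for the other in this class, not how accurate either is. On this step: -53.6 kcal/mol plus 6.1 kcal/mol gives -47.5 kcal/mol; the calculation at B3LYP-D3(BJ)/def2-TZVP has -47.1 kcal/mol; the two values lie 0.4 kcal/mol apart, inside the margin.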